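The reaction as drawn, `[N-:6]=[N+:1]=[O:7].CC(=O)N(C)C[C:2]#[CH:9]>>CC(=O)N(C)C[c:2]1[n:6][n:1][o:7][cH:9]1`, has one hydrogen on the terminal alkyne carbon C9 and a methylene group on the internal alkyne carbon C2, and that methylene group leads to an amide nitrogen bearing a methyl group and an acetyl group. The step drawn here, read from left to right, is a 1,3-dipolar cycloaddition of nitrous oxide to an alkyne. The alkyne is `[CH:9]#[C:2]CN(C)C(C)=O`, with its C9-C2 bond drawn triple. The other molecule, `[N-:6]=[N+:1]=[O:7]`, is a chain of three atoms with N1 in the middle; N1 carries the formal positive charge, the end atom N6 carries the formal negative charge, and O7 and N6 are each drawn double-bonded to N1. Neither end atom bears a substituent. Two bonds form: O7-C9 joins the oxygen end to the hydrogen-bearing carbon, and N6-C2 joins the nitrogen end to the carbon with the methylene group. At the saddle point the reacting atoms form a ring of five atoms. The product, `CC(=O)N(C)Cc1conn1`, is drawn with both formal charges gone. Every barrier is taken from the separated molecules; the barriers told here are electronic energies, all at B3LYP-D3(BJ)/def2-SVP; no structure was relaxed in a solvent model: each such model acts on the gas-phase geometries as they are. For this step the calculation gives a barrier of 22.2 kcal/mol in the gas phase and of 23.3 kcal/mol in a conductor-like polarizable continuum model of toluene: the change of medium shifts the barrier by +1.1 kcal/mol. Taking the 99 counted steps of the class together, a median shift of +1.0 kcal/mol is found, and a span of +0.8 kcal/mol to +1.3 kcal/mol for eight of ten; this step, itself counted, lies within that span. With a further step of the class in view, the estimate of the barrier in the conductor-like model of toluene is the value in the gas phase plus 1.0 kcal/mol; that estimate has a margin of 0.3 kcal/mol (so far does the span reach from its median); the margin is on the shift alone, not on how true the continuum model is. With this step's own numbers the rule reads 22.2 kcal/mol plus 1.0 kcal/mol, or 23.2 kcal/mol; the calculation in the conductor-like model of toluene gives 23.3 kcal/mol; the two lie 0.1 kcal/mol apart, inside the margin; with nothing added the gap would be 1.1 kcal/mol.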